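All the forecaster could see was the drawing, the list of bonds that change and the question put to it; it had no number of the calculation to lean on. The drawing is this: `O=[N+]([O-])[C@H]1[C@H](C(F)(F)F)[C@@H:1]2[C:3](=O)[O:9][C@H:5]1[CH:6]=[CH:2]2>>O=[C:3]=[O:9].O=[N+]([O-])[C@H]1[C@H](C(F)(F)F)[CH:1]=[CH:2][CH:6]=[CH:5]1`. The step drawn here, read from left to right, is a retro-Diels-Alder loss of carbon dioxide from the bicyclic adduct of a 2-pyrone and an alkene.

Read the left side as a bridged ring system with C1 and C5 at the bridgeheads. One bridge is the lactone, with C3 carrying the carbonyl oxygen and O9 tied to C5. A second bridge is the alkene, C2 joined to C6. The third bridge holds two saturated carbons: the one next to C1 carries the trifluoromethyl group, and the one next to C5 carries the nitro group. On the way to the right side C1-C3 and C5-O9 break, and C3 leaves with O9 as carbon dioxide. O9-C3 rises to a double bond, C1-C2 and C6-C5 rise to double bonds, and C2-C6 drops to a single bond.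

The forecaster reasoned that both bonds would have to stretch before the new double bonds had developed. It concluded that the barrier would rest on that stretching. The forecaster thought the trifluoromethyl and nitro groups would remove any donor stabilization, and it expected this to add to the barrier. The forecaster expected C5-O9 to run ahead of C1-C3 because carboxylate-like character on the departing fragment and allylic character at C5 should be easier to build than carbanion character at C1. It pictured both bonds stretched past bonding distance and short of full separation. Such a structure should sit in the central region of the path.

Now the energies. Unless the sentence names something else, read every energy as free energy (harmonic, 1 atm) at M06-2X/def2-TZVP on geometries from B3LYP-D3(BJ)/def2-SVP in the gas phase and every barrier as measured from the reactant at its lowest located minimum. For the step as a whole, the calculation has a reaction energy that comes to -21.0 kcal/mol between the separate, relaxed molecules of the two sides, in free energy (harmonic, 1 atm) at M06-2X/def2-TZVP//B3LYP-D3(BJ)/def2-SVP in the gas phase. For the height of the pass, level after level on the same structures (the saddle point and the minima on both sides, from B3LYP-D3(BJ)/def2-SVP), the barrier in free energy (harmonic, 1 atm) above the reactant at its lowest located minimum in the gas phase reads 30.1 kcal/mol at B3LYP-D3(BJ)/def2-SVP, 39.5 kcal/mol at M06-2X/6-31G(d), 35.5 kcal/mol at PBE0-D3(BJ)/def2-SVP, 37.8 kcal/mol at ωB97X-D/def2-SVP and 37.7 kcal/mol at M06-2X/def2-TZVP. The blind forecast of 31.0 kcal/mol for the barrier in free energy (harmonic, 1 atm) above the reactant at its lowest located minimum at M06-2X/def2-TZVP//B3LYP-D3(BJ)/def2-SVP in the gas phase lies 6.7 kcal/mol under the calculated value.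

Now the two breaking bonds at the saddle point. On the carbon-carbon side, the starting structure has a C1-C3 distance of 1.53 Å at the reactant end of the path, and the saddle point has a C1-C3 distance of 1.80 Å at the transition state. The forecast of 2.05 Å for C1-C3 is 0.25 Å longer than the calculated value. The lactone's carbon-oxygen link opens with a C5-O9 distance of 1.44 Å at the reactant end of the path and stands at the saddle point with a C5-O9 distance of 2.13 Å at the transition state. The forecast of 2.20 Å for C5-O9 is 0.07 Å longer than the calculated value and counts as a hit.

The next question needs a yardstick: by bond order is meant the Wiberg bond order in the IAO basis, by charge the IAO charge, at B3LYP-D3(BJ)/def2-SVP. The optimised saddle point carries C1-C3 with a bond order of 0.58 at the transition state and C5-O9 with a bond order of 0.30. Among the bonds of the new framework it carries C1-C2 with a bond order of 1.27, C6-C5 with a bond order of 1.43 and O9-C3 with a bond order of 1.48. The old alkene link appears as C2-C6 with a bond order of 1.45. In terms of progress, C1-C3 has made 38% of its change in bond order, and C5-O9 has made 68% of its change in bond order. The two breaking bonds have made 53% of their change in bond order on average.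

That leaves the look of the saddle point as a whole. The blind forecast that the transition state would be central holds: the transition state is central.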